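The forecaster's first thought went to the acetyl group on the charged ring in this reaction: `C[C@H]1CC[C@]2(C)C(=CCC[C@H]2[OH:8])C=C1CO.Cn1cc[n+:6]([C:3](C)=O)c1.CC(=O)[O-:7]>>C[C@H]1CC[C@]2(C)C(=CCC[C@H]2[O:8][C:3](C)=O)C=C1CO.CC(=O)[OH:7].Cn1cc[n:6]c1`. The change drawn is an acyl transfer from an acyl imidazolium ion to an alcohol, with a carboxylate taking the proton. The hydroxyl oxygen O8 of the substrate forms a new bond to the acetyl carbon C3, O8-H8 breaks, H8-O7 forms on the acetate, and C3-N6 breaks to release neutral methylimidazole. The forecaster was given the drawings, the bonds that change, the method and the questions, but no number.

The forecaster reasoned that C3 should be a very strong electrophile, since the cationic ring should be an excellent leaving group. It expected the charges to cancel in the step, which should help. The forecaster pictured the reactants as a tight ion pair. Part of the barrier should then be the cost of pulling the acetate away from its best contacts on the cation. The forecaster judged that the secondary carbon beside the quaternary ring-fusion carbon would add some cost on approach to C3. The forecaster concluded that activation and charge cancelling on one side would set the barrier against lost ion-pair contacts and added cost on the other.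

For the lengths, the forecaster reasoned that acetate would be a much weaker base than an alkoxide. It expected the proton to move only once O8 had bonded substantially to C3 and become acidified. The forecaster expected H8 to sit well toward O7 at the transition state, with H8-O7 only slightly stretched. The forecaster thought O8-C3 should be long against a finished ester bond, since so reactive an electrophile should give a fairly early saddle point in heavy-atom motion.

Now for the calculation. Behind both energies and geometries stands a neural network potential, OrbMol v2. The potential was built to copy ωB97M-V/def2-TZVPD. Every electronic energy carries a correction from a small network trained on like steps at the potential's target DFT level. Barriers count from the minimum at the start of the path, as gas-phase electronic energy; at the start of the path the molecules form a single complex.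

The calculation yields a 13.3 kcal/mol barrier for this step. The blind forecast of 13.0 kcal/mol for the barrier was 0.3 kcal/mol too low. For the step as a whole, it also gives a reaction energy that comes to -13.2 kcal/mol between the two end minima, with the products together as one complex. The barrier counts from a single arrangement and conformer of the partners, and a lower one is not ruled out.

The ester bond comes next. The computed saddle point shows an O8-C3 length of 1.84 Å. The forecast of 1.70 Å for O8-C3 was 0.14 Å too short. The ester product has an O8-C3 length of 1.36 Å at the path's product end.

The bond to the ring nitrogen is the one that lets the methylimidazole go. The reactants have C3-N6 measuring 1.45 Å at the path's start, and the saddle point has a C3-N6 length of 1.54 Å at the saddle point. On the alcohol side, the reactants have O8-H8 of length 0.99 Å at the path's start, and the saddle point has O8-H8 measuring 1.33 Å in the transition structure.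

The bond orders are of Wiberg's kind, from GFN2-xTB. The forming and breaking bonds at the acetyl carbon show O8-C3 with a bond order of 0.44 at the saddle and C3-N6 with a bond order of 0.78. The bonds to the moving proton show O8-H8 with a bond order of 0.26 and H8-O7 with a bond order of 0.57.

The remaining length belongs to the acetate side. In the acid product the computation finds an H8-O7 length of 0.98 Å at the product end of the path, and the saddle point has an H8-O7 length of 1.11 Å in the transition structure. The guess of 1.15 Å for H8-O7 was 0.04 Å too long. The electronic energies contain no zero-point energy, and a hydrogen moves in this step. The path ends with the imidazole off the carbon, and a shallow adduct in between cannot be ruled out at the reference level.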